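What could the forecaster see, and what was hidden? It saw the drawn reactant `CC(C)[C:1]([S:2][CH2:3][CH:6]=[CH2:8])=[CH2:4]`, the drawn product `CC(C)[C:1](=[S:2])[CH2:4][CH2:8][CH:6]=[CH2:3]`, the list of bonds that change and the word boat for a ring of six reacting atoms. It saw no energy, no length and no bond order.

The drawings alone say this much. S2 carries an allyl group through C3 and a vinyl carbon, C1, which also bears the isopropyl group. S2-C3 breaks and C4-C8 forms. C1-S2 rises to a double bond, C4-C1 drops to a single bond, C3-C6 rises to a double bond and C6-C8 drops to a single bond.

How did the reasoning go from there? The forecaster reasoned that the bond from sulfur to carbon is long and weak, so that stretching it should cost little. It thought that the thiocarbonyl group of the product would be a reasonable sink for the energy. The isopropyl group was expected to be a spectator. The boat was expected to give up some overlap and to suffer eclipsing, so the forecaster reasoned that its barrier should lie above that of a chair. For the new carbon-carbon bond the forecaster expected a long distance at the saddle point, because bond making should not need to go a long way when the breaking bond is weak. The breaking bond was expected to be clearly stretched from its starting length. Both changes were expected to be partly developed in a reaction that should release some energy, so the forecaster judged that the transition state would be central.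

What has to be known next is the geometry of the saddle point. For the new bond the optimised structure has C4-C8 at 2.20 Å at the transition state, against C4-C8 at 1.54 Å at the product end of the path. The blind forecast of 2.35 Å for C4-C8 at the transition state was 0.15 Å too long, which counts as a hit. And the bond to sulfur? It starts as S2-C3 at 1.83 Å at the reactant end of the path and is found as S2-C3 at 2.44 Å at the transition state. On this second distance, the forecast of 2.40 Å for S2-C3 was 0.04 Å too short, which counts as a hit.

Lengths do not say how far a bond has changed; for that a measure must be fixed: charges are IAO charges and bond orders are Wiberg bond orders in the IAO basis, at B3LYP-D3(BJ)/def2-SVP. On this measure C4-C8 stands at 40% of its change in bond order at the transition state, and S2-C3 stands at 60% of its change in bond order. In the mean, the two forming and breaking bonds have made 50% of their change in bond order on average. As for where the saddle point lies, the blind forecast that the transition state would be central holds: this is a central transition state.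

How high is the climb? A convention comes with the answer: what follows is electronic energy at ωB97X-D/def2-TZVP on geometries from B3LYP-D3(BJ)/def2-SVP in the gas phase wherever nothing else is named, with each barrier counted from the reactant at its lowest located minimum. The calculation finds a 31.5 kcal/mol barrier in electronic energy above the reactant at its lowest located minimum at ωB97X-D/def2-TZVP//B3LYP-D3(BJ)/def2-SVP in the gas phase. The blind forecast of 26.0 kcal/mol for the barrier in electronic energy above the reactant at its lowest located minimum at ωB97X-D/def2-TZVP//B3LYP-D3(BJ)/def2-SVP in the gas phase was 5.5 kcal/mol too low.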